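In `C[C:2](=[O:10])[C:3](C1CCC1)=[C:8]=[O:6].[CH2:5]=[O:7]>>C[C:2]1=[C:3](C2CCC2)[C:8](=[O:6])[O:7][CH2:5][O:10]1`, C2 carries a methyl group and the ketone oxygen O10, while its neighbour C3 carries a cyclobutyl group and is double-bonded to the ketene carbon C8, which ends in O6. The step drawn here, read from left to right, is a [4+2] cycloaddition of an alpha-oxoketene with a carbonyl compound to a 1,3-dioxin-4-one. The partner is formaldehyde, whose C5 bears two hydrogens and is double-bonded to O7. The chain O10, C2, C3, C8 of the alpha-oxoketene supplies four ring atoms, and formaldehyde supplies two. Two bonds form: O10-C5 joins the ketone oxygen to the formaldehyde carbon, and C8-O7 joins the ketene carbon to the formaldehyde oxygen. Within the chain, O10-C2 drops to a single bond, C2-C3 rises to a double bond and C3-C8 drops to a single bond, and C5-O7 drops to a single bond as well. The product holds a new six-membered ring: C5 is now a methylene group between O7 and O10, C8 is an ester carbonyl carbon bearing O6 and O7, and C2 and C3 are the ring's alkene carbons, bearing the methyl and cyclobutyl groups. Both barriers are electronic energies in the gas phase, counted from the separated molecules, on geometries from B3LYP-D3(BJ)/def2-SVP. From B3LYP-D3(BJ)/def2-SVP to ωB97M-V/def2-TZVP this step's barrier goes from 2.6 kcal/mol to 6.7 kcal/mol: by +4.1 kcal/mol. In its class, 86 steps computed alike, the same change comes to +4.6 kcal/mol in the median and to between +3.6 kcal/mol and +5.6 kcal/mol in eight of ten: this step lies inside that span. For a next step of this class computed alike, add the class's median to its barrier at B3LYP-D3(BJ)/def2-SVP and allow 1.0 kcal/mol either way for the barrier at ωB97M-V/def2-TZVP: the sum lay that near in eight of ten or more of the steps counted. This step's own barriers, 2.6 kcal/mol at B3LYP-D3(BJ)/def2-SVP and 6.7 kcal/mol at ωB97M-V/def2-TZVP, differ by 4.1 kcal/mol; with the median added the sum reads 7.2 kcal/mol and misses by 0.5 kcal/mol: within the allowance. This step is itself among the 86 steps counted.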